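`CC[C:5]#[N+:8][N-:1][CH:9]=[CH2:4]`

The one bond to be made is C5-C4, and none has to be broken outright, as the drawn reaction shows: `CC[C:5]#[N+:8][N-:1][CH:9]=[CH2:4]>>CC[C:5]1=[N:8][N:1]=[CH:9][CH2:4]1`. The step drawn here, read from left to right, is a 1,5-electrocyclisation of an N-vinyl nitrile imine. The reactant is an open chain in which the methylene end C4 is doubly bonded to C9, C9 is singly bonded to N1, N1 is singly bonded to N8, and N8 is triply bonded to C5. C5 carries an ethyl group and C9 carries one hydrogen. N8 bears a formal positive charge and N1 a formal negative charge. The product is a neutral five-membered ring holding N1 and N8 as adjacent ring atoms. The new bond C5-C4 closes this ring, and C4 is a ring methylene group on the product side. C5-N8 drops to a double bond, C9-C4 drops to a single bond, and N1-C9 rises to a double bond.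

A reaction energy is the difference between the reactant and the product, each at its lowest located minimum; electronic energies in the gas phase are used throughout; the geometries come from B3LYP-D3(BJ)/def2-SVP and stay the same at both levels. This step's reaction energy is -37.9 kcal/mol at B3LYP-D3(BJ)/def2-SVP and -49.9 kcal/mol at ωB97M-V/def2-TZVP; that is a shift of -12.0 kcal/mol. Over 133 counted steps of this class, the same change of level shifts the reaction energy by -11.2 kcal/mol in the median, by -12.4 kcal/mol to -10.3 kcal/mol in eight of ten; this step is among those counted and lies inside that span. For a further step in this class, take 11.2 kcal/mol off the value at B3LYP-D3(BJ)/def2-SVP, and the result estimates its reaction energy at ωB97M-V/def2-TZVP; the margin is 1.2 kcal/mol (how far the span above reaches from its median); the margin is on the shift between the two levels alone, not on how accurate either level is. This step by the rule: -37.9 kcal/mol less 11.2 kcal/mol comes to -49.1 kcal/mol; the calculation at ωB97M-V/def2-TZVP has -49.9 kcal/mol, 0.8 kcal/mol away, inside the margin.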